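`CC(C)[C:4]([CH2:8][O:1][CH:3]=[CH2:2])=[CH2:7]>>CC(C)[C:4](=[CH2:8])[CH2:7][CH2:2][CH:3]=[O:1]`

`CC(C)(C)[C:4]([CH2:8][O:1][CH:3]=[CH2:2])=[CH2:7]>>CC(C)(C)[C:4](=[CH2:8])[CH2:7][CH2:2][CH:3]=[O:1]`

The pair shown is made of two reactions of a single class: from left to right as drawn, a Claisen-type [3,3]-sigmatropic rearrangement of an allyl vinyl or allyl aryl ether, sulfide or amine each time.

One group is swapped between the two: the isopropyl member has an isopropyl group on C4, and the tert-butyl member has a tert-butyl group there. The carbon attached to C4 bears two methyls and a hydrogen in the isopropyl member, three methyls in the tert-butyl member.

Left-hand side, in both: an open-chain ether. O1 is bonded to C3, and C3 is double-bonded to the methylene end C2. O1 is also bonded to the methylene carbon C8, C8 to C4, and C4 is double-bonded to the methylene end C7.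

Right-hand side, in both: an open-chain aldehyde. C3 is the carbonyl carbon and O1 its oxygen, the carbon chain is C3, C2, C7, C4, and C4 carries the methylene end C8.

Bond changes, the same for both members: C2-C7 forms, a new carbon-carbon bond, and O1-C8 breaks. C3-O1 and C8-C4 each rise to a double bond. C2-C3 and C4-C7 each drop to a single bond.

Note for later: the swapped group sits on C4 on both sides of each reaction, so it stands on an atom whose bonds change. C4 is next to C7 and C8, one end each of the bond formed and the bond broken.

The reaction energies compared are electronic ones, for the gas phase; structures are not part of the comparison: reactants and products are those optimised at B3LYP-D3(BJ)/def2-SVP for both levels; lower means more negative or less positive, and a lower member is named only where the two differ by more than 1.0 kcal/mol; either member's reaction energy is a difference between the reactant and the product, each at its lowest located minimum: right-hand side less left-hand side.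

At M06-2X/def2-TZVP the reaction energy of the isopropyl member is -13.7 kcal/mol and that of the tert-butyl member -14.9 kcal/mol; the difference comes to 1.2 kcal/mol, and the lower value belongs to the tert-butyl member.

At ωB97M-V/def2-TZVP, -16.2 kcal/mol is computed as the reaction energy of the isopropyl member, -17.2 kcal/mol as that of the tert-butyl member: too close to call, the difference being 1.0 kcal/mol.

The tert-butyl member's reaction energy less the isopropyl member's equals the energy of an exchange on paper, in which the tert-butyl member's reaction runs forwards and the isopropyl member's backwards.

The step from M06-2X/def2-TZVP to ωB97M-V/def2-TZVP changes the reaction energy of the isopropyl member by -2.5 kcal/mol and that of the tert-butyl member by -2.3 kcal/mol; with its sign, the difference is -1.2 kcal/mol before and -1.0 kcal/mol after the change, 0.2 kcal/mol apart.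

For 1,459 pairs from 1,490 reactions of the class, one reaction energy shifts by 2.6 kcal/mol and a pair's difference by 0.3 kcal/mol (median sizes); in eight pairs out of ten the difference changes by 0.5 kcal/mol at most; of 1,037 pairs with a lower member at M06-2X/def2-TZVP, that member is still the lower at ωB97M-V/def2-TZVP in 982, the other one in none, and the call is too close in 55; that count includes this pair.

For one more pair from the class, carry the difference at M06-2X/def2-TZVP over unchanged; eight times out of ten the difference at ωB97M-V/def2-TZVP lies within 0.5 kcal/mol of that; in 982 of the 1,037 ranked pairs the lower member stays the same; the 0.3 kcal/mol of a difference compares with 2.6 kcal/mol for a reaction energy on its own: at least double; what is measured is the change of level, not the error of either level.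

In this pair the difference changes by 0.2 kcal/mol, within the rule's 0.5 kcal/mol; the tert-butyl member lies lower at M06-2X/def2-TZVP, while at ωB97M-V/def2-TZVP no lower member can be named.

How often such an estimate holds was counted on some computed cases of the class; for further cases it may hold less often.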